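What happens, bond by bond and in energy, when the two reactants of the step `[Cl:5][C:7][Cl:3].CC(C)(C)OC[C:6]#[CH:1]>>CC(C)(C)OC[C:6]1=[CH:1][C@:7]1([Cl:5])[Cl:3]` combine?

On the left stands `[Cl:5][C:7][Cl:3]`, whose central carbon C7 carries two chlorine atoms, Cl3 and Cl5, and nothing else. Beside it stands `[CH:1]#[C:6]COC(C)(C)C`, with a triple bond between C6 and C1. C1 bears a single hydrogen atom. C6 bears a methylene group, and that methylene group is joined to an ether oxygen atom that carries a tert-butyl group. On the right stands `CC(C)(C)OC[C:6]1=[CH:1][C:7]1([Cl:5])[Cl:3]`, in which C7 is joined to both C1 and C6, so a three-membered ring closes. That ring holds a double bond between C1 and C6, and C7 keeps both chlorine atoms. Two bonds form, C7-C1 and C7-C6, and none breaks as drawn.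

As drawn, from left to right, this step is an addition of a singlet carbene to an alkyne (a cyclopropene forms).

From these structures alone, one would expect the two chlorine atoms to leave C7 a relatively stable, electrophilic centre. The forecaster reasoned that the ether oxygen should pull electron density from the triple bond. It reasoned that a triple bond should be a poorer nucleophile than a double bond. The forecaster concluded that these features should give a real barrier above the complex of the two partners.

The forecaster expected the carbene to reach for C1, the unsubstituted end. It reasoned that positive charge developing in the alkyne should sit better on C6, and that C7-C1 should therefore change before C7-C6.

The forecaster expected a strongly exothermic addition, since two new carbon-carbon bonds should form at the cost of one pi bond. It inferred that the transition state should be early, with both new bonds still long. The forecaster expected the second bond to close smoothly with no intermediate, and it pictured a path in one stage through a single saddle point.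

The answer now goes to the calculation. What follows is electronic energy at B3LYP-D3(BJ)/def2-SVP in the gas phase wherever nothing else is named, with each barrier counted from the complex of the two partners. The charges are IAO charges and the bond orders are of Wiberg's kind, in the IAO basis.

The two contacts to read along the path are C7-C1 and C7-C6, the two bonds that must form. 1% into the stretch of the path in which the bonds change, the electronic energy at B3LYP-D3(BJ)/def2-SVP in the gas phase stands at 1.5 kcal/mol above the complex of the two partners; C7-C1 is 2.95 Å long (bond order 0.08), C7-C6 is 2.61 Å long (0.08).

Where does the transition state lie? The transition state lies at 31% of the stretch of the path in which the bonds change.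

What do the two contacts look like at that saddle point? 31% into the stretch of the path in which the bonds change, the electronic energy at B3LYP-D3(BJ)/def2-SVP in the gas phase stands at 3.1 kcal/mol above the complex of the two partners; C7-C1 is 2.64 Å long (bond order 0.26), C7-C6 is 2.14 Å long (0.29). Judged by these distances, the forecast that the carbene would reach for C1 does not hold: C7 lies closer to C6.

How high is the saddle point? The calculation arrives at a barrier in electronic energy above the complex of the two partners at B3LYP-D3(BJ)/def2-SVP in the gas phase that comes to 3.1 kcal/mol. Beside it stands a barrier in electronic energy above the complex of the two partners at ωB97M-V/def2-TZVP//B3LYP-D3(BJ)/def2-SVP in the gas phase that comes to 6.1 kcal/mol.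

The height of the climb: the blind forecast of 10.0 kcal/mol for the barrier in electronic energy above the complex of the two partners at B3LYP-D3(BJ)/def2-SVP in the gas phase lies 6.9 kcal/mol over the calculated value. As to the position of the saddle point on the path, the blind forecast that the transition state would be early holds: judged by how far the bond changes have come, the transition state is early.

The next question concerns the two new carbon-carbon bonds, each taken at its own midpoint of change. C7-C1 is half changed at 50% of the stretch of the path in which the bonds change; C7-C6 is half changed at 43% of that stretch. Turning to the sequence, the blind forecast that C7-C1 would change before C7-C6 along the path has the numbers leaning against it: they put C7-C6 ahead, though not by enough on every measure for a firm call.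

The forecast that the path would run in one stage holds: along the path the bonds change in one stage.

The last place to read the two contacts lies near the close of the stretch in which the bonds change. 99% into the stretch of the path in which the bonds change, the electronic energy at B3LYP-D3(BJ)/def2-SVP in the gas phase stands at 47.2 kcal/mol below the complex of the two partners; C7-C1 is 1.68 Å long (bond order 0.91), C7-C6 is 1.45 Å long (1.02). At 99% of that stretch the path is not yet at its end: the energy there lies 20.7 kcal/mol above the minimum at the product end of the path. The calculation finds a reaction energy of -67.9 kcal/mol in electronic energy between the minima at the two ends of the path at B3LYP-D3(BJ)/def2-SVP in the gas phase.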